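On the left of `O=[S@:4]1[O:6][CH2:8][CH:2]=[CH:9][C@@H:7]1c1ccccn1>>O=[S:4]=[O:6].c1ccc(/[CH:7]=[CH:9]/[CH:2]=[CH2:8])nc1`, C7 carries a pyridine ring and is bonded to S4 and C9, while S4 bears an exocyclic oxygen and is bonded to the ring oxygen O6. O6 is bonded to the methylene carbon C8, C8 to C2, and C2 carries a double bond to C9, so a six-membered ring closes.

What has to change? The step drawn here, read from left to right, is a retro-hetero-Diels-Alder loss of sulfur dioxide from a sultine to a diene. C7-S4 and C8-O6 break in this step. C7-C9 and C2-C8 each rise to a double bond, O6-S4 rises to a double bond, and C9-C2 drops to a single bond.

What should this cost? The forecaster reasoned that the pyridine ring at C7 would lower the barrier, since the forming C7-C9 double bond should join it in one conjugated system. The same conjugation should also stabilise the product diene. The forecaster reasoned that the two broken single bonds would not be fully repaid in electronic energy by the diene and sulfur dioxide, so the products should lie above the reactant.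

How high is the climb? The level is ωB97M-V/def2-TZVP//B3LYP-D3(BJ)/def2-SVP in the gas phase and the energies are given in electronic energy, unless something else is named; a barrier is counted from the reactant at its lowest located minimum. The step has to cross a 23.8 kcal/mol barrier in electronic energy above the reactant at its lowest located minimum at ωB97M-V/def2-TZVP//B3LYP-D3(BJ)/def2-SVP in the gas phase. The blind forecast of 29.0 kcal/mol for the barrier in electronic energy above the reactant at its lowest located minimum at ωB97M-V/def2-TZVP//B3LYP-D3(BJ)/def2-SVP in the gas phase came out 5.2 kcal/mol too high.

What becomes of that figure as the kind of energy changes? Next comes a 22.1 kcal/mol barrier in electronic energy with zero-point energy above the reactant at its lowest located minimum at ωB97M-V/def2-TZVP//B3LYP-D3(BJ)/def2-SVP in the gas phase. Enthalpy brings a 22.3 kcal/mol barrier in enthalpy above the reactant at its lowest located minimum at ωB97M-V/def2-TZVP//B3LYP-D3(BJ)/def2-SVP in the gas phase. The harmonic treatment of the free energy yields a 22.1 kcal/mol barrier in free energy (harmonic, 1 atm) above the reactant at its lowest located minimum at ωB97M-V/def2-TZVP//B3LYP-D3(BJ)/def2-SVP in the gas phase. With the low modes treated after Grimme, the figure is a 21.9 kcal/mol barrier in free energy (low modes after Grimme, 1 atm) above the reactant at its lowest located minimum at ωB97M-V/def2-TZVP//B3LYP-D3(BJ)/def2-SVP in the gas phase.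

Which standard state applies? For a dissolved species, the standard state of a free energy is the ideal solution at unit molar concentration, in place of unit pressure for a gas. Referred to that state, the harmonic treatment yields a 22.1 kcal/mol barrier in free energy (harmonic, 1 M) above the reactant at its lowest located minimum at ωB97M-V/def2-TZVP//B3LYP-D3(BJ)/def2-SVP in the gas phase, and the Grimme treatment yields a 21.9 kcal/mol barrier in free energy (low modes after Grimme, 1 M) above the reactant at its lowest located minimum at ωB97M-V/def2-TZVP//B3LYP-D3(BJ)/def2-SVP in the gas phase.

From where is the climb counted? Every barrier so far starts at the reactant at its lowest located minimum. The minimum at the reactant end of the path is a starting point of its own, and from it the calculation has a 21.1 kcal/mol barrier in electronic energy above the minimum at the reactant end of the path at ωB97M-V/def2-TZVP//B3LYP-D3(BJ)/def2-SVP in the gas phase.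

Where does the step lead? It ends with a reaction energy of 0.7 kcal/mol in electronic energy between the minima at the two ends of the path at ωB97M-V/def2-TZVP//B3LYP-D3(BJ)/def2-SVP in the gas phase. The calculation also has a reaction energy of 2.5 kcal/mol in electronic energy between the minima at the two ends of the path at B3LYP-D3(BJ)/def2-SVP in the gas phase. The step further shows a reaction energy of 5.8 kcal/mol in electronic energy between the separate, relaxed molecules of the two sides at ωB97M-V/def2-TZVP//B3LYP-D3(BJ)/def2-SVP in the gas phase. The blind forecast of 6.0 kcal/mol for the reaction energy in electronic energy between the separate, relaxed molecules of the two sides at ωB97M-V/def2-TZVP//B3LYP-D3(BJ)/def2-SVP in the gas phase came out 0.2 kcal/mol too high, which counts as a hit.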